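`Br[C:9]([CH:5]=[CH2:7])=[CH2:6].O=C[C:2](Br)=[CH2:3]>>O=C[C@@:2]1(Br)[CH2:6][C:9](Br)=[CH:5][CH2:7][CH2:3]1`

`C[C:9]([CH:5]=[CH2:7])=[CH2:6].O=C[C:2](Br)=[CH2:3]>>C[C:9]1=[CH:5][CH2:7][CH2:3][C@@:2](Br)(C=O)[CH2:6]1`

The two reactions drawn here belong to one class: read from left to right, each is a Diels-Alder reaction.

The single change between the two structures is the group on C9: a bromine atom in the bromo member, a methyl group in the methyl member. In each member the diene is an open chain of four carbons, C6, C9, C5 and C7, with double bonds at C9-C6 and C7-C5. The dienophile is the same molecule in both: a terminal alkene with a double bond at C3-C2, where C3 is the methylene end and C2 carries a bromine atom and a formyl group. Two bonds form, C7-C3 and C6-C2, and no bond breaks. C9-C6, C7-C5 and C3-C2 each drop to a single bond, and C5-C9 rises to a double bond. C9 takes part in neither new bond; it stands next to C6, one of the two diene atoms that gain a bond. Each product is a cyclohexene, a six-membered carbon ring of C2, C6, C9, C5, C7 and C3. Its double bond lies at C5-C9, and C2 keeps its bromine atom and formyl group, with the methylene C6 between C2 and C9.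

The energies in both media rest on the geometries optimised in the gas phase; for either member a barrier is the height above the separated molecules; electronic energy and the level B3LYP-D3(BJ)/def2-SVP apply to every barrier here; two barriers that lie 1.0 kcal/mol or less apart count as too close to call.

The bromo member comes to a barrier of 8.9 kcal/mol in the gas phase, the methyl member to one of 6.9 kcal/mol; the gap is 2.0 kcal/mol, and the lower barrier is the methyl member's.

In a conductor-like polarizable continuum model of toluene one finds a barrier of 9.1 kcal/mol for the bromo member and of 7.6 kcal/mol for the methyl member, a gap of 1.5 kcal/mol with the methyl member as the lower.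

Between the gas phase and the conductor-like model of toluene the two barriers move by +0.2 kcal/mol (the bromo member) and +0.7 kcal/mol (the methyl member); taken as the methyl member's barrier less the bromo member's, the gap is -2.0 kcal/mol in the gas phase and -1.5 kcal/mol in the conductor-like model of toluene, a move of 0.5 kcal/mol.

Over 3,493 counted pairs, made of 3,736 reactions of this class, a gap moves by 0.2 kcal/mol in the median where a barrier moves by 0.4 kcal/mol (sizes alone), and by 0.5 kcal/mol or less in eight pairs of ten; counted over the 2,041 pairs whose gap is called in the gas phase: the same order in the conductor-like model of toluene in 1,891, the other order in none, too close to call in 150; this pair is one of those counted.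

Should a further pair of this class come up, the gap in the conductor-like model of toluene is estimated as the gap in the gas phase, plus or minus 0.5 kcal/mol in eight cases of ten; a barrier by itself moves by 0.4 kcal/mol in the median, at least twice as far as a gap (0.2 kcal/mol); what is counted is what the change of medium does to a pair's gap, not the error of the continuum model.

The gap of this pair moves by 0.5 kcal/mol, which lies within the 0.5 kcal/mol that covers eight cases of ten; the order of the two holds, with the methyl member the lower in the gas phase as in the conductor-like model of toluene.

How often such an estimate holds was counted on some computed cases of the class; for further cases it may hold less often.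

With the geometries unchanged, a better level, ωB97M-V/def2-TZVP, gives gas-phase barriers of 16.5 kcal/mol for the bromo member and 15.1 kcal/mol for the methyl member.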